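Bonds to make and break in `[O-:9][C:8](=O)C1=C(C(S[C@@H]2[C@@H](C(=O)N21)NC(Cc1cccs1)=O)=O)C.C=C[CH2:4][Br:7]>>c1sc(CC(=O)N[C@H]2[C@H]3SC(C(=C([C:8]([O:9][CH2:4]C=C)=O)N3C2=O)C)=O)cc1.[Br-:7]`: O9-C4 forms and C4-Br7 breaks. What happens here is an SN2 attack on an alkyl halide by a carboxylate. O9 is the negatively charged oxygen of the carboxylate on C8. C4 is the methylene carbon of the allyl bromide, bonded to Br7 and to the vinyl group. In the product, O9 links C8 to C4, and Br7 stands alone as bromide. The four-membered lactam ring, the six-membered sulfur ring fused to it and the thiophene side chain are drawn the same on both sides.

Open questions for myself: how high is the barrier of this step? Does the number stay put when the kind of energy changes? And what does the choice of zero do to it?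

Convention first: values are gas-phase electronic energy, measured from the separated molecules, unless said otherwise. A neural network potential named OrbMol v2 produced the geometries and energies. On that footing, the saddle point of this step carries a 4.1 kcal/mol barrier above the separated molecules, in electronic energy. The barrier comes from one starting conformer.

Now the kind of energy. The menu of kinds here jumps straight to free energy, so one definition to keep handy: in the treatment of low modes after Grimme, each vibration's entropy lies between that of a harmonic oscillator and that of a free rotor, the softer the vibration the closer to the rotor, while zero-point energy and enthalpy stay harmonic. The free-energy figure for this saddle point is a 17.8 kcal/mol barrier above the isolated molecules, in free energy (low modes treated after Grimme, 298 K, 1 atm). On the scale of free energy, the barrier counted from the separated molecules is 13.7 kcal/mol above its value in electronic energy.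

Next question: from where is the count made? Two partners offer two zeros. The same saddle point also carries a 16.3 kcal/mol barrier above the two partners' complex, in electronic energy. From the two partners' complex the electronic barrier is 12.2 kcal/mol higher than from the separated molecules. The free-energy counterpart is a 16.9 kcal/mol barrier above the complex of the two partners, in free energy. The potential imitates ωB97M-V in def2-TZVPD.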